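Student: In `C[SiH:2](C)[C:1](c1ccc(Cl)cc1)=[O:3]>>C[SiH:2](C)[O:3][C:1]c1ccc(Cl)cc1`, which bonds change, and how high is the barrier of this step?

Tutor: Start with the bonds that have to be made and broken: Si2-O3 forms and Si2-C1 breaks. The step drawn here, read from left to right, is a 1,2-shift of silicon from carbon to oxygen in an acylsilane.

Now look at the reactant atom by atom. C1 is a carbonyl carbon with three partners: O3, held by a double bond, the silicon Si2, and a benzene ring. That ring carries a chlorine para to C1. Si2 bears two methyl groups and one hydrogen, and its fourth bond goes to C1. O3 has C1 as its one partner, and no atom in the drawing carries a formal charge.

On the right-hand side, Si2 passes from C1 to O3, and O3 stands between Si2 and C1. C1-O3 drops to a single bond. C1 is left with two bonds, one to O3 and one to the ring, and it carries no hydrogen. The product as drawn is a siloxycarbene, with C1 as its carbene carbon.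

The level is B3LYP-D3(BJ)/def2-SVP throughout, and the kind of energy is electronic; a barrier is counted from the reactant at its lowest located minimum; the geometries are those optimised in the gas phase, and a solvent model enters by single-point energies on them. From the gas phase to a conductor-like polarizable continuum model of acetonitrile this step's barrier goes from 36.0 kcal/mol to 37.2 kcal/mol, and the shift is +1.2 kcal/mol. Taking the 105 counted steps of the class together, the barrier shifts by a median of +1.0 kcal/mol, in eight of ten steps by +0.2 kcal/mol to +1.7 kcal/mol; this step is one of the counted; it lies within that span. Turning to a further step of this class, add 1.0 kcal/mol to its barrier in the gas phase to estimate the one in the conductor-like model of acetonitrile, in most cases within 0.8 kcal/mol, the span's greatest distance from the median; the margin is as wide as the shift scatters in the class and says nothing of a model's accuracy; more than half of the median shift is margin here (0.8 kcal/mol of 1.0 kcal/mol): the direction carries to a further step, the size much less so. With this step's own numbers the rule reads 36.0 kcal/mol plus 1.0 kcal/mol, or 37.0 kcal/mol; the calculation in the conductor-like model of acetonitrile gives 37.2 kcal/mol; the gap, 0.2 kcal/mol, lies inside the margin; without the 1.0 kcal/mol of the rule the gap is 1.2 kcal/mol.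

How often such an estimate holds was counted on some computed cases of the class; for further cases it may hold less often.

B3LYP-D3(BJ)/def2-SVP puts this step's gas-phase barrier too high: on the same geometries ωB97M-V/def2-TZVP gives 29.0 kcal/mol.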